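Notes to self, one step, drawing first. Who sits where on the reacting atoms can be read straight off the labelled reaction: `C[N+:7](=[CH2:4])[N-:5]C(=O)C(F)(F)F.CS(=O)(=O)[C:8](C)=[CH2:3]>>CS(=O)(=O)[C@:8]1(C)[N:5](C(=O)C(F)(F)F)[N:7](C)[CH2:4][CH2:3]1`.

As drawn, from left to right, this step is a 1,3-dipolar cycloaddition of an azomethine imine to an alkene.

The azomethine imine is the left-hand molecule, a three-atom chain running C4, N7, N5. Its end carbon C4 is a bare methylene, double-bonded to N7. N7 bears the formal plus charge and a methyl group. N5, single-bonded to N7, bears the formal minus charge and a trifluoroacetyl group, attached through the carbonyl carbon. The alkene is the right-hand molecule. Its methylene end C3 is double-bonded to C8, and C8 carries a methyl group and a methylsulfonyl group, the latter attached through sulfur.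

The product is one neutral molecule, and the two formal charges are gone from it. It holds a five-membered ring with two neighbouring nitrogens. Read round that ring, the atoms are N5, N7, C4, C3, C8. Two bonds form: C4-C3 joins the methylene ends of the two molecules, and N5-C8 joins the acylated nitrogen to the substituted alkene carbon. Of the drawn double bonds, C4-N7 drops to a single bond and C3-C8 drops to a single bond. C8 now has four different partners: N5, C3, the methyl carbon and sulfur. The drawing gives this centre one defined configuration.

Electronic energies in the gas phase are used throughout; one set of geometries, optimised at B3LYP-D3(BJ)/def2-SVP, serves both levels; a reaction energy is the difference between the separate, relaxed molecules of the two sides. From B3LYP/def2-SVP to B3LYP-D3(BJ)/def2-SVP this step's reaction energy goes from -38.0 kcal/mol to -50.8 kcal/mol; that is a shift of -12.8 kcal/mol. In this class, with 238 steps counted, the shift has a median of -8.8 kcal/mol, eight of ten from -10.7 kcal/mol to -7.3 kcal/mol; this step, one of those counted, lies under that span. As to a further step of the class, the estimate of the reaction energy at B3LYP-D3(BJ)/def2-SVP is the value at B3LYP/def2-SVP less 8.8 kcal/mol, usually to within 1.9 kcal/mol (how far the span above reaches from its median); it is the shift's spread that the margin measures: how near either level comes to the true value is another matter. On this step: -38.0 kcal/mol less 8.8 kcal/mol gives -46.8 kcal/mol; the calculation at B3LYP-D3(BJ)/def2-SVP has -50.8 kcal/mol; 4.0 kcal/mol apart, outside the margin.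

How often such an estimate holds was counted on some computed cases of the class; for further cases it may hold less often.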